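`CS[C:4]1=[C:3](C)[C@H:10]2[O:5][C:7](=O)[C@:2]1(Cl)[CH:1]=[CH:11]2>>O=[C:7]=[O:5].CS[c:4]1[c:2](Cl)[cH:1][cH:11][cH:10][c:3]1C`

`C[C:3]1=[C:4](c2ccccc2)[C@:2]2(Cl)[C:7](=O)[O:5][C@H:10]1[CH:11]=[CH:1]2>>O=[C:7]=[O:5].C[c:3]1[cH:10][cH:11][cH:1][c:2](Cl)[c:4]1-c1ccccc1`

As drawn, from left to right, either reaction is a retro-Diels-Alder loss of carbon dioxide from the bicyclic adduct of a 2-pyrone and an alkyne.

Note to self, what stays the same: the methylthio member and the phenyl member share one bicyclic skeleton and the same two breaking bonds. Each molecule has two bridgehead carbons, C2 and C10, joined by three bridges. One bridge is the double bond C4-C3. Another is the double bond C1-C11, with one hydrogen on each of its carbons. The third is the ester bridge C7-O5, where C7 also carries the carbonyl oxygen. C2 bears a chlorine, C10 a hydrogen and C3 a methyl group.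

Two bonds break, C2-C7 and C10-O5, and no new bond forms. The ester bridge leaves as carbon dioxide, and O5-C7 rises to a double bond. The six-membered carbon ring through C1, C2, C4, C3, C10 and C11 remains as a benzene ring, and C2-C1, C2-C4, C11-C10 and C10-C3 gain double-bond character.

The one change is the group on C4. In the methylthio member, C4 carries a methylthio group through its sulfur; in the phenyl member, it carries a phenyl ring through a ring carbon. C4 is an end of neither breaking bond. It is bonded directly to C2, which loses C2-C7.

Each reaction gives carbon dioxide and a benzene ring with chlorine on C2, methyl on C3 and the varied group on C4, between those two carbons.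

The level B3LYP-D3(BJ)/def2-SVP and the gas phase apply to every barrier here; for either member a barrier is the height above the reactant at its lowest located minimum; each structure is optimised at B3LYP-D3(BJ)/def2-SVP, and the harmonic frequencies are computed on it at the same level; two barriers that lie 1.0 kcal/mol or less apart count as too close to call; 298.15 K and 1 atm, ideal gas, are the conditions of the free energies.

The methylthio member comes to a barrier of 15.3 kcal/mol in electronic energy, the phenyl member to one of 14.1 kcal/mol; between the two lies a gap of 1.2 kcal/mol, the phenyl member being the lower.

The methylthio member's barrier stands at 13.3 kcal/mol and the phenyl member's at 12.2 kcal/mol in free energy; between the two lies a gap of 1.1 kcal/mol, the phenyl member being the lower.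

The change from electronic energy to free energy moves the methylthio member's barrier by -2.0 kcal/mol and the phenyl member's by -1.9 kcal/mol; the gap between the two, counted as the phenyl member's barrier less the methylthio member's, changes from -1.2 kcal/mol to -1.1 kcal/mol, by 0.1 kcal/mol.

Across 329 counted pairs of 247 reactions in this class, the same change of the kind of energy moves a barrier by 1.9 kcal/mol in the median and a pair's gap by 0.2 kcal/mol, sizes without sign; eight of ten gaps move by 0.4 kcal/mol or less; of the 129 pairs with a called gap in electronic energy the order is the same in free energy for 103, the other way round for none and too close to call for 26; this pair is one of those counted.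

If a further pair of this class is in question, the gap in electronic energy carries over to free energy as it is, within 0.4 kcal/mol in eight cases of ten; a barrier by itself moves by 1.9 kcal/mol in the median, at least twice as far as a gap (0.2 kcal/mol); how true the harmonic treatment is lies outside these numbers.

This pair's gap moves by 0.1 kcal/mol, within the allowance of 0.4 kcal/mol; the order of the two holds, with the phenyl member the lower in electronic energy as in free energy.

How often such an estimate holds was counted on some computed cases of the class; for further cases it may hold less often.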